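Take the reactant end of the path: a chain of five carbons carrying one positive charge, with no ring anywhere in it. The step as drawn is `CO[C+]([CH:3]=[CH2:1])[C:5](Cl)=[CH2:9]>>COC1=[C:5](Cl)[CH2:9][CH2:1][CH+:3]1`. As drawn, from left to right, this step is a 4 pi electrocyclic ring closure of a pentadienyl cation.

Read the left side from the middle outward. The central carbon holds the positive charge as drawn, and it also carries the methoxy group. To one side sits C3, double-bonded to C1. To the other sits C5, which bears the chlorine and is double-bonded to C9. C1 and C9 are the two methylene ends of the chain.

Now the right side. C1-C9 is the new bond, and nothing is drawn as breaking. Joining those two ends closes a five-membered ring made of the methoxy carbon, C5, C9, C1 and C3. C1-C3 drops to a single bond. C5-C9 drops to a single bond. The methoxy carbon now has its double bond to C5, the chlorine stays on C5, and the positive charge is drawn on C3. The methoxy group stays on its carbon, which sits in the ring between C3 and C5. Each methylene end keeps its two hydrogens, and C3 keeps its one.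

What a chemist wants from the path is plain enough: where the top of the climb sits and how high it is. The terms come next: the level is B3LYP-D3(BJ)/def2-SVP in the gas phase and the energies are given in electronic energy, unless something else is named; a barrier is counted from the minimum at the reactant end of the path. Likewise, bond orders are Wiberg bond orders in the IAO basis.

Where does the transition state lie? The transition state lies at 46% of the stretch of the path in which the bonds change. The atoms to look at there are C1 and C9: at 46% of the stretch of the path in which the bonds change the electronic energy at B3LYP-D3(BJ)/def2-SVP in the gas phase is 14.4 kcal/mol above the minimum at the reactant end of the path, with C1-C9 at 2.19 Å (bond order 0.39). How far has the bond change come at that point? Judged by how far the bond change has come at the transition state, 37% (under 40% early, over 60% late), the transition state is early; the per cent of the stretch says where it lies on the way, which is another measure. The path runs in one stage.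

How high is the climb from the open chain? The calculation gives a 14.4 kcal/mol barrier in electronic energy above the minimum at the reactant end of the path at B3LYP-D3(BJ)/def2-SVP in the gas phase. Beside it stands a 15.3 kcal/mol barrier in electronic energy above the minimum at the reactant end of the path at ωB97M-V/def2-TZVP//B3LYP-D3(BJ)/def2-SVP in the gas phase.

Then C1 and C9 are again the atoms to look at: at 96% of the stretch of the path in which the bonds change the electronic energy at B3LYP-D3(BJ)/def2-SVP in the gas phase is 6.8 kcal/mol below the minimum at the reactant end of the path, with C1-C9 at 1.61 Å (bond order 0.93). At 96% of that stretch the path is not yet at its end: the energy there lies 8.0 kcal/mol above the minimum at the product end of the path. The step has a -14.8 kcal/mol reaction energy in electronic energy between the minima at the two ends of the path at B3LYP-D3(BJ)/def2-SVP in the gas phase.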